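I begin with the drawing: `CC[S+:7]([CH2:4][CH3:6])[CH-:9]c1cccnc1>>[CH2:6]=[CH2:4].CC[S:7][CH2:9]c1cccnc1`. The forecaster pictured C9 reaching over to take H6 from C6. The step drawn here, read from left to right, is an alpha',beta elimination of a free sulfonium ylide over five centres, the ylide carbon taking the beta hydrogen, giving an alkene and a sulfide.

I read the structures before anything else. S7 carries the positive charge and C9 the negative one. C9 bears the pyridyl ring. S7 holds two ethyl groups, and C4 and C6 are the carbons of one of them. The other ethyl group stays untouched on both sides of the arrow. Three bonds are marked. H6-C9 forms. H6-C6 breaks. C4-S7 breaks. C6-C4 rises to a double bond in the drawing. I commit to that reading and move on.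

Now the forecaster's case for the height of the climb. It reasoned that the pyridyl ring would spread the negative charge of C9. That should make the carbanion a softer base and steady the reactant, which would push the barrier up. The forecaster reasoned that an ordinary ethyl group would offer no activation of its beta hydrogen, so the transfer should be no easy matter. It expected the collapse of the charged reactant into two neutral molecules to be strongly downhill. The forecaster judged the cyclic arrangement of C9, S7, C4, C6 and H6 to be accessible. The forecaster concluded that these factors would net out to one firm figure for the barrier.

Then the geometry. The forecaster expected C4-S7 to be stretched at the saddle point and still a bond. It expected H6-C9 to be partly formed, with H6 midway between C6 and C9. The forecaster argued that the strong release of energy would pull the saddle toward the reactant side, and that the bond reorganisation required would be considerable. It concluded that the transition state would be central.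

Now the energy. The setting, unless another is named: electronic energy, ωB97M-V/def2-TZVP//B3LYP-D3(BJ)/def2-SVP, the gas phase, with a barrier measured from the reactant at its lowest located minimum. For this step the calculation gives a 23.4 kcal/mol barrier above the reactant at its lowest located minimum, in electronic energy at ωB97M-V/def2-TZVP//B3LYP-D3(BJ)/def2-SVP in the gas phase. The blind forecast of 27.0 kcal/mol for the barrier in electronic energy above the reactant at its lowest located minimum at ωB97M-V/def2-TZVP//B3LYP-D3(BJ)/def2-SVP in the gas phase came out 3.6 kcal/mol too high.

I go to the lengths, one bond at a time. C4-S7 is my opening length. The optimised structure has C4-S7 measuring 1.88 Å at the reactant end of the path and C4-S7 measuring 2.45 Å at the transition state. The forecast of 2.25 Å for C4-S7 came out 0.20 Å too short.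

I take the forming bond now. The computed path has H6-C9 measuring 1.10 Å at the product end of the path and H6-C9 measuring 1.62 Å at the transition state. The forecast of 1.45 Å for H6-C9 came out 0.17 Å too short.

I look at the other side of H6. The path opens with H6-C6 measuring 1.10 Å at the reactant end of the path. H6-C9 at the transition state, 1.62 Å, is longer than H6-C6, 1.24 Å. H6 therefore sits nearer C6, not midway as the forecaster expected. The saddle point also has an angle H6-C6-C4-S7 of 2° at the transition state.

My last question is the look of the saddle point. By bond order is meant the Wiberg bond order in the IAO basis, by charge the IAO charge, at B3LYP-D3(BJ)/def2-SVP. I check the charges on the two centres that started out charged. S7 has 0.71 e on S7 at the reactant end of the path and 0.38 e on S7 at the transition state. C9 has -0.59 e on C9 at the reactant end of the path and -0.41 e on C9 at the transition state.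

I turn to the bonds themselves. In the calculation the saddle point has a bond order of 0.29 for H6-C9, a bond order of 0.64 for H6-C6 and a bond order of 0.37 for C4-S7. The carbon-carbon bond of the departing alkene stands at a bond order of 1.32 for C6-C4. I want the same bonds as progress. H6-C9 stands at 30% of its change in bond order. H6-C6 stands at 33% of its change in bond order. C4-S7 stands at 56% of its change in bond order. Along the path H6-C6 and H6-C9 change together. Along the path the bonds change in one stage. The three forming and breaking bonds have made 40% of their change in bond order on average at the transition state. The blind forecast that the transition state would be central does not hold: the saddle point is early.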